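`CN(C)[C:3]([O:7][CH2:6][C:5](C1CC1)=[CH2:9])=[S:8]`

Start with what sits on the page. C3 carries a dimethylamino group, a double bond to S8 and a single bond to O7. O7 is joined to the methylene carbon C6, and C6 to C5. C5 bears a cyclopropyl group and a double bond to the terminal methylene carbon C9. The step as drawn is `CN(C)[C:3]([O:7][CH2:6][C:5](C1CC1)=[CH2:9])=[S:8]>>CN(C)[C:3](=[O:7])[S:8][CH2:9][C:5](C1CC1)=[CH2:6]`.

Reading across the arrow, S8-C9 forms and O7-C6 breaks. C3-O7 rises to a double bond, and so does C6-C5. S8-C3 drops to a single bond, and C5-C9 drops to a single bond as well. The cyclopropyl group and the dimethylamino group stay where they are drawn.

As drawn, from left to right, this step is a concerted [3,3] rearrangement of an O-allylic thiono compound to the S-allylic thiolo compound.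

The forecaster reasoned that trading a weak carbon-sulfur double bond for a strong carbon-oxygen double bond should put the transition state on the reactant side of the path. The forecaster argued that the dimethylamino group on C3 would loosen O7-C6 and lower the barrier. It reasoned that S8-C9 would form late, so breaking should run ahead of forming. It expected a single stage through one transition state.

Now to the calculation. For the energies from here on, energies are given in electronic energy at B3LYP-D3(BJ)/def2-SVP in the gas phase, unless something else is named, and a barrier is counted from the minimum at the reactant end of the path. For the bonds, bond orders are Wiberg bond orders in the IAO basis. The two bonds to watch are S8-C9 and O7-C6, and at 2% of the stretch of the path in which the bonds change the electronic energy at B3LYP-D3(BJ)/def2-SVP in the gas phase is 16.4 kcal/mol above the minimum at the reactant end of the path, with S8-C9 at 2.86 Å (bond order 0.05), O7-C6 at 1.48 Å (0.86).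

Where does the transition state lie? The transition state comes at 37% of the stretch of the path in which the bonds change. At that saddle point S8, C3, O7, C6, C5 and C9 form a ring of six atoms in a chair. As for the position of the saddle point by bond order, the blind forecast that the transition state would be early does not hold: the two forming and breaking bonds have made 42% of their change in bond order at the transition state, on average: by that measure (under 40% early, over 60% late) it is central; where it lies on the way, in per cent of the stretch, is another measure.

What does the climb cost? The calculation has a barrier in electronic energy above the minimum at the reactant end of the path at ωB97M-V/def2-TZVP//B3LYP-D3(BJ)/def2-SVP in the gas phase that comes to 33.1 kcal/mol. Beside it stands a barrier in electronic energy above the minimum at the reactant end of the path at B3LYP-D3(BJ)/def2-SVP in the gas phase that comes to 27.3 kcal/mol. The blind forecast of 26.0 kcal/mol for the barrier in electronic energy above the minimum at the reactant end of the path at B3LYP-D3(BJ)/def2-SVP in the gas phase lies 1.3 kcal/mol under the calculated value and counts as a hit.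

Do O7-C6 and S8-C9 change together or one after the other? The blind forecast that O7-C6 would change before S8-C9 along the path holds: along the path O7-C6 changes before S8-C9. O7-C6 is half changed at 34% of the stretch of the path in which the bonds change, and S8-C9 is half changed at 52% of that stretch. On the number of stages, the blind forecast that the path would run in one stage holds: along the path the bonds change in one stage.

Back to S8-C9 and O7-C6 once more, toward the close of the stretch: at 98% of the stretch of the path in which the bonds change the electronic energy at B3LYP-D3(BJ)/def2-SVP in the gas phase is 6.1 kcal/mol above the minimum at the reactant end of the path, with S8-C9 at 2.00 Å (bond order 0.88), O7-C6 at 2.53 Å (0.03).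

The point at 98% of that stretch is not the path's end: its energy stands 11.0 kcal/mol above the minimum at the product end of the path. The step as a whole comes with a -4.9 kcal/mol reaction energy in electronic energy between the minima at the two ends of the path at B3LYP-D3(BJ)/def2-SVP in the gas phase.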